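`C[C:9](C)=[N+:6](C1CC1)[BH3-:4]>>C[CH:9](C)[N:6](C1CC1)[BH2:4]`

`C[C:9](C)=[N+:6](c1ccc(Cl)cc1)[BH3-:4]>>C[CH:9](C)[N:6](c1ccc(Cl)cc1)[BH2:4]`

Read from left to right, both reactions drawn here are of one class: each is a hydride shift from boron to carbon in the Lewis adduct of a borane and an imine.

Both molecules have the same working end. C9 carries two methyl groups and is double-bonded to N6, which has a formal plus charge. N6 also holds B4, a boron with three hydrogens and a formal minus charge, and H4 is one of those hydrogens. In the cyclopropyl member and the 4-chlorophenyl member alike, the H4-C9 bond forms, the B4-H4 bond breaks, and C9-N6 drops to a single bond.

The one group that changes is the third substituent on N6. In the cyclopropyl member it is a three-membered carbon ring, joined to N6 through one ring carbon. In the 4-chlorophenyl member it is a six-membered benzene ring, joined to N6 through one ring carbon, with a chlorine on the ring carbon opposite. N6 stands between C9 and B4, bonded directly to each. The group sits on this atom, one bond from each end of the hydrogen shift. Neither ring has a bond that forms or breaks.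

Each product has a neutral N6 carrying three groups: the ring of its member, an isopropyl group whose central carbon is C9, now holding the former H4, and B4, a neutral boron left with two hydrogens.

The zero of both barriers is the reactant at its lowest located minimum; each structure is optimised at B3LYP-D3(BJ)/def2-SVP, and the harmonic frequencies are computed on it at the same level; a gap is called only where it is larger than 1.0 kcal/mol; every barrier below is computed at B3LYP-D3(BJ)/def2-SVP in the gas phase; 298.15 K and 1 atm, ideal gas, are the conditions of the free energies.

The barriers in electronic energy are 25.4 kcal/mol for the cyclopropyl member and 25.4 kcal/mol for the 4-chlorophenyl member: the two are the same to the tenth, too close to call.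

The cyclopropyl member comes to a barrier of 24.9 kcal/mol in free energy, the 4-chlorophenyl member to one of 26.2 kcal/mol; the cyclopropyl member's is the lower by 1.3 kcal/mol.

Going from electronic energy to free energy, the barrier of the cyclopropyl member moves by -0.5 kcal/mol, that of the 4-chlorophenyl member by +0.8 kcal/mol; with its sign, as the 4-chlorophenyl member's barrier less the cyclopropyl member's, the gap reads 0.0 kcal/mol and then +1.3 kcal/mol: a move of 1.3 kcal/mol.

Across 115 counted pairs of 80 reactions in this class, 0.7 kcal/mol is the median size of a barrier's move and 0.6 kcal/mol that of a gap's; eight of ten gaps move by 1.3 kcal/mol or less; 75 of the pairs have a gap that is called in electronic energy: in free energy the order is kept in 66 of these, turned round in none and too close to call in 9; this pair is among those counted.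

Should a further pair of this class come up, the gap in electronic energy carries over to free energy as it is, within 1.3 kcal/mol in eight cases of ten; a barrier by itself moves by 0.7 kcal/mol in the median, more than a gap (0.6 kcal/mol) but less than twice as far; what is counted is how the change of the kind of energy carries through a pair, not the error of the harmonic treatment.

Here the gap moves by 1.3 kcal/mol and so lies within the 1.3 kcal/mol that eight of ten keep; the order of the two is too close to call in electronic energy and called in free energy, with the cyclopropyl member the lower.

How often such an estimate holds was counted on some computed cases of the class; for further cases it may hold less often.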